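What number should I quote as "the barrier" for this step, `c1(c(COc2c(cc(cc2[C:8](=[CH2:6])n2cncc2)Cl)Cl)ccs1)Cl.[CH2:5][N:1](C)C>>n1ccn([C:8]([CH2:6][CH2:5][N:1](C)C)c2cc(Cl)cc(Cl)c2OCc2ccsc2Cl)c1`?

Let us read the bonds off the drawing. One bond has to be made: C6-C5 forms, between the radical carbon C5 of the dimethylaminomethyl radical and the methylene carbon C6 of the substrate. No bond has to be broken outright. C6-C8 becomes single, and the radical centre of the product stands on C8. In the substrate, C8 carries the aryl ring and a ring bound through nitrogen, while C6 carries two hydrogens. C5 is bonded to N1 on both sides of the arrow.

What happens here is an attack of a carbon radical at the methylene carbon of a vinyl arene.

Your question opens into several smaller ones. How high is the saddle point of this step? Which kind of energy does that height belong to? And what serves as its zero?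

We need a common footing for the numbers: barriers count from the separated molecules, as gas-phase electronic energy, save where noted. The energies and geometries were produced by OrbMol v2, a neural network potential.

On that footing, the calculation gives the step a 2.0 kcal/mol barrier in electronic energy above the separate molecules. The path was traced from a single starting conformer.

Now take the kind of energy, beginning from that bare electronic figure. The treatment of low modes after Grimme gives each vibration an entropy between that of a harmonic oscillator and that of a free rotor, nearer the rotor the softer the vibration, while zero-point energy and enthalpy stay harmonic. With that treatment, the same saddle point carries a 15.2 kcal/mol barrier in free energy (298 K and 1 atm, Grimme's treatment of low modes) above the separate molecules. The barrier counted from the isolated molecules climbs by 13.2 kcal/mol once free energy takes the place of electronic energy.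

Next comes the zero. From where is the barrier counted: from the two partners apart, or from the minimum that they form with each other? The electronic barrier is 3.1 kcal/mol higher from the partners' complex than from the separated molecules. The computed step then has a 5.1 kcal/mol barrier in electronic energy above the partners' complex. The same saddle point also has a 7.1 kcal/mol barrier in free energy above the two partners' complex.

And where does the step lead? The step has a reaction energy that comes to -24.7 kcal/mol in electronic energy from start to end of the path (the zero here is the complex, not the separated molecules). The potential imitates ωB97M-V/def2-TZVPD. To agree with DFT on steps of this kind, the energy of the separated reactants was raised by four tenths of a kcal/mol.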